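Before any calculation, the forecaster had the drawings, the list of bonds that change, the level and the medium. It had no energy, no distance and no charge from the calculation. The drawn step is `[CH2:3]=[N+:8]=[N-:7].CCOC(=O)[C:1]#[CH:5]>>CCOC(=O)[C:1]1=[CH:5][N:7]=[N:8][CH2:3]1`. The step drawn here, read from left to right, is a 1,3-dipolar cycloaddition of a diazo compound to an alkyne. Partner A is `[CH2:3]=[N+:8]=[N-:7]`, which bears C3, N7 and N8, and partner B is `[CH:5]#[C:1]C(=O)OCC`, which bears C1 and C5.

Reading the drawing atom by atom, C3 is the methylene carbon at one end of the diazo group, N8 is the central nitrogen and N7 is the terminal one. On the alkyne, C1 carries the ester group and C5 carries the hydrogen at the end of the triple bond. Two bonds form, C3-C1 and N7-C5, and they close a five-membered ring made of C1, C5, N7, N8 and C3. The triple bond C1-C5 is a double bond in the product, and C3-N8 drops to a single bond.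

From these drawings the forecaster reasoned that the diazo compound would act as the dipole, with C3 as its nucleophilic end and N7 as its electrophilic end. The forecaster argued that the ester group would lower the acceptor orbital of the alkyne. It reasoned that the same group would polarize the triple bond and put the larger share of that orbital on C5. The forecaster concluded that C3 should prefer C5, so that the pairing of C3 with C1 drawn here would be the less favoured orientation. The forecaster judged that this orientation would carry a barrier above that of the other one, and it guessed a figure for the climb from there.

Both forming bonds should still be long at the transition state, and the forecaster expected a small difference between them. The forecaster reasoned that N7 reaching C5 would put negative charge on C1 next to the ester. It expected C3-C1 to be the shorter of the two all the same. The forecaster expected an early saddle point because both bonds should still be long and the triple bond should still be close to straight.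

Now the calculation. The optimised saddle point carries a single imaginary frequency of 448i cm-1. Of the stretching of the two forming bonds in the imaginary mode, C3-C1 makes up 66%.

The carbon-carbon contact in that structure comes in as a C3-C1 distance of 2.24 Å at the transition state. The forecast of 2.30 Å for C3-C1 turned out 0.06 Å too long, which counts as a hit.

At the nitrogen end, the structure has an N7-C5 distance of 2.32 Å. The forecast of 2.36 Å for N7-C5 turned out 0.04 Å too long, which counts as a hit.

For comparison, the finished ring has a C3-C1 distance of 1.49 Å at the product end of the path and an N7-C5 distance of 1.42 Å.

How far have these bonds come? Here charges are IAO charges and bond orders are Wiberg bond orders in the IAO basis, at B3LYP-D3(BJ)/def2-SVP. The saddle point has a bond order of 0.29 for C3-C1 at the transition state and a bond order of 0.26 for N7-C5. C3-C1 has covered 28% of the way to its product bond order, and N7-C5 has covered 23% of the way to its product bond order. The two forming bonds have made 26% of their change in bond order on average. At the transition state, C3-C1 and N7-C5 are about equally far along, and along the path the bonds change in one stage. The blind forecast that the transition state would be early holds: the saddle point is early.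

The bonds already present in the reactants stand at a bond order of 2.53 for C1-C5 at the transition state, a bond order of 2.30 for N8-N7 and a bond order of 1.34 for C3-N8.

Between the two molecules, partner A has given up 0.14 e of charge at the transition state, and partner B has taken up 0.14 e of charge at the transition state. On the orbital side, the gap from the HOMO of partner A to the LUMO of partner B at B3LYP-D3(BJ)/def2-SVP, 4.8 eV, is smaller than the gap from the HOMO of partner B to the LUMO of partner A at B3LYP-D3(BJ)/def2-SVP, 6.4 eV.

That leaves the energy. Energies are given in electronic energy at ωB97M-V/def2-TZVP//B3LYP-D3(BJ)/def2-SVP in the gas phase and a barrier is counted from the separated molecules, unless something else is named. Splitting the climb into its parts, the 15.6 kcal/mol of electronic energy to distort partner A, the 8.6 kcal/mol of electronic energy to distort partner B and the electronic interaction energy of -14.9 kcal/mol between them add up to the barrier of 9.3 kcal/mol in electronic energy above the separated molecules at B3LYP-D3(BJ)/def2-SVP in the gas phase. For a change of medium, at B3LYP-D3(BJ)/def2-SVP, in electronic energy, the SMD (solvation model based on density) continuum model of acetonitrile in place of the gas phase moves the barrier, counted from the separated molecules, by 0.2 kcal/mol: the two values count as about the same. The whole step comes with a reaction energy of -62.0 kcal/mol in electronic energy between the separate, relaxed molecules of the two sides at ωB97M-V/def2-TZVP//B3LYP-D3(BJ)/def2-SVP in the gas phase.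

And the height of the barrier itself? Keeping the structures of the saddle point and of the minima on both sides as B3LYP-D3(BJ)/def2-SVP gave them, the barrier in electronic energy above the separated molecules in the gas phase is 9.3 kcal/mol at B3LYP-D3(BJ)/def2-SVP, 13.6 kcal/mol at M06-2X/def2-TZVP, 8.2 kcal/mol at PBE0-D3(BJ)/def2-SVP, 14.6 kcal/mol at ωB97X-D/def2-TZVP and 12.6 kcal/mol at ωB97M-V/def2-TZVP. The blind forecast of 16.0 kcal/mol for the barrier in electronic energy above the separated molecules at ωB97M-V/def2-TZVP//B3LYP-D3(BJ)/def2-SVP in the gas phase turned out 3.4 kcal/mol too high.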